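Study notes on one step. The forecaster could see the structures, the bonds that change, the level, the medium and what was asked; it could see no number of the calculation. The step as drawn: `O=c1o[cH:5][cH:9][cH:4][cH:7]1.COB(OC)/[CH:6]=[CH:3]/C>>COB(OC)[C@@H:6]1[C@@H:5]2OC(=O)[C@@H:7]([CH:4]=[CH:9]2)[C@H:3]1C`. As drawn, from left to right, this step is a Diels-Alder reaction of a 2-pyrone with an alkene. Partner A is `O=c1[cH:7][cH:4][cH:9][cH:5]o1`, which bears C4, C5, C7 and C9, and partner B is `C/[CH:3]=[CH:6]/B(OC)OC`, which bears C3 and C6.

Reading the drawing first. Partner A is a six-membered ring. C5 is bonded to the ring oxygen, and C7 is bonded to the carbonyl carbon. In partner B, C6 carries the boron with its two methoxy groups, and C3 carries the methyl group. Two bonds form, C7-C3 and C5-C6. C3-C6 drops to a single bond. C4-C9 rises to a double bond, and C7-C4 and C9-C5 each drop to a single bond. The stretch from C5 through the ring oxygen and the carbonyl carbon to C7 stays in place as a lactone bridge.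

The forecaster reasoned that neither partner was strongly activated. It mistook the pyrone ring, which is usually counted as electron-poor, for a moderately electron-rich diene. It thought the boron group a mild acceptor at best, and it reasoned that the two alkoxy oxygens would donate back into the empty boron orbital. The methyl group on C3 was thought to be a weak donor. The forecaster concluded that such a poorly matched pair should keep the frontier-orbital gap large. It expected a barrier above that of an activated dienophile.

The forecaster mistakenly reasoned that C5 should be the stronger donor end and that C7 should be the weaker one; in this pyrone C7 is the stronger donor end and C5 is the electrophilic one. It expected C5-C6 to be the shorter forming bond, and it expected C7-C3 to be the longer one. It reasoned that the supposedly weaker end at C7 and the methyl group on C3 should hold C7-C3 back. The forecaster mistakenly argued that breaking the conjugation of the pyrone should release a moderate amount of energy; losing conjugation costs energy, and any release comes from forming the new σ bonds. It concluded that the expected moderate release and the barrier should put the transition state in a central position on the path.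

Now the calculation. How long are the two forming bonds at the saddle point? For C7-C3 the optimised structure has a C7-C3 distance of 2.25 Å at the transition state; the forecast of 2.34 Å for C7-C3 is 0.09 Å longer than the calculated value and counts as a hit. The same structure has a C5-C6 distance of 2.13 Å. The forecast of 2.18 Å for C5-C6 is 0.05 Å longer than the calculated value and counts as a hit. C5-C6 at the transition state, 2.13 Å, is shorter than C7-C3, 2.25 Å. Once formed, the two bonds show a C7-C3 distance of 1.57 Å at the product end of the path and a C5-C6 distance of 1.55 Å.

How far have the bonds come at that point? Charges are IAO charges and bond orders are Wiberg bond orders in the IAO basis, at B3LYP-D3(BJ)/def2-SVP. The saddle point carries a C7-C3 bond order of 0.36 at the transition state and a C5-C6 bond order of 0.42. The bond order of C5-C6 at the transition state, 0.42, is larger than that of C7-C3, 0.36. In the ring of partner A the computed structure has a C4-C9 bond order of 1.51 at the transition state, a C7-C4 bond order of 1.34 and a C9-C5 bond order of 1.31. The alkene of partner B has a C3-C6 bond order of 1.41. C7-C3 stands at 39% of its change in bond order, and C5-C6 stands at 43% of its change in bond order. The two forming bonds have made 41% of their change in bond order on average. On the position of the saddle point along the path, the blind forecast that the transition state would be central holds: the transition state is central.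

What about the motion across the saddle point? The structure has a single imaginary frequency of 461i cm-1. C7-C3 makes up 50% of the stretching of the two forming bonds in the imaginary mode, and C5-C6 makes up 50% of the stretching of the two forming bonds in the imaginary mode. Along the path the bonds change in one stage.

On to the energetics. What follows is electronic energy at PBE0-D3(BJ)/def2-TZVP on geometries from B3LYP-D3(BJ)/def2-SVP in the gas phase wherever nothing else is named, with each barrier counted from the complex of the two partners. The frontier orbitals come in here. Partner A has the HOMO of partner A at -6.7 eV at B3LYP-D3(BJ)/def2-SVP and the LUMO of partner A at -1.9 eV at B3LYP-D3(BJ)/def2-SVP. Partner B has the HOMO of partner B at -7.0 eV at B3LYP-D3(BJ)/def2-SVP and the LUMO of partner B at -0.4 eV at B3LYP-D3(BJ)/def2-SVP. The gap from the HOMO of partner B to the LUMO of partner A at B3LYP-D3(BJ)/def2-SVP, 5.1 eV, is smaller than the gap from the HOMO of partner A to the LUMO of partner B at B3LYP-D3(BJ)/def2-SVP, 6.3 eV.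

What does reaching the saddle point cost each partner? The electronic distortion energy of partner A at B3LYP-D3(BJ)/def2-SVP in the gas phase, 23.8 kcal/mol, is larger than that of partner B, 14.6 kcal/mol. Opposite that stands an electronic interaction energy of -24.3 kcal/mol between the two distorted partners at the transition state at B3LYP-D3(BJ)/def2-SVP in the gas phase. For the whole step the calculation has a reaction energy in electronic energy between the minima at the two ends of the path at PBE0-D3(BJ)/def2-TZVP//B3LYP-D3(BJ)/def2-SVP in the gas phase that comes to -20.2 kcal/mol.

The remaining question is how high the barrier is. Keeping the structures of the saddle point and of the minima on both sides as B3LYP-D3(BJ)/def2-SVP gave them, the barrier in electronic energy above the complex of the two partners in the gas phase is 23.3 kcal/mol at B3LYP-D3(BJ)/def2-SVP, 24.0 kcal/mol at M06-2X/6-311+G(d,p), 23.2 kcal/mol at M06-2X/6-31G(d), 19.5 kcal/mol at PBE0-D3(BJ)/def2-SVP and 20.8 kcal/mol at PBE0-D3(BJ)/def2-TZVP. The blind forecast of 27.0 kcal/mol for the barrier in electronic energy above the complex of the two partners at PBE0-D3(BJ)/def2-TZVP//B3LYP-D3(BJ)/def2-SVP in the gas phase lies 6.2 kcal/mol over the calculated value.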